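Student: When the thiolate `C[S-]` meets `COCBr`, what happens on the way to `COCSC` and `[Br-]`, and where does the barrier sit?

Tutor: Let us begin with what the drawings tell us, using the labelled reaction `C[S-:5].CO[CH2:1][Br:2]>>CO[CH2:1][S:5]C.[Br-:2]`. The reacting carbon C1 is a methylene carbon. It carries two hydrogens, the bromine Br2, and an oxygen that belongs to a methoxy group. The other partner is small: a sulfur atom, S5, with a formal negative charge and one methyl group on it. In the products, C1 is bonded to S5, the methoxy oxygen is still on C1, and Br2 has left as an anion that now bears the negative charge. Two bonds are involved, and only two. S5-C1 forms. C1-Br2 breaks. Nothing else in the drawn skeletons is altered.

That leaves several things open, and the drawings alone do not settle them. How high is the barrier? Where on the path does the transition state lie? Do the two bonds change at one pace, or does one of them run in front of the other?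

To follow the bonds we need a yardstick: by bond order is meant the Wiberg bond order in the IAO basis. For the energies we need a convention as well: unless something else is named, an energy here is an electronic energy at B3LYP-D3(BJ)/ma-def2-SVP (with p functions on hydrogen) in a conductor-like polarizable continuum model of acetonitrile, and a barrier is counted from the complex of the two partners; the geometries were optimised in that medium too.

Now walk the path from the reactant end. Look at the distance between sulfur and the methylene carbon, and at the bond that holds the bromine: at 1% of the stretch of the path in which the bonds change the electronic energy at B3LYP-D3(BJ)/ma-def2-SVP (with p functions on hydrogen) in a conductor-like polarizable continuum model of acetonitrile is 1.6 kcal/mol above the complex of the two partners, with S5-C1 at 3.36 Å (bond order 0.05), C1-Br2 at 2.14 Å (0.75).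

Next comes the top of the path. The computed climb is a 2.4 kcal/mol barrier in electronic energy above the complex of the two partners at B3LYP-D3(BJ)/ma-def2-SVP (with p functions on hydrogen) in a conductor-like polarizable continuum model of acetonitrile. A second treatment of the same geometries yields a 4.7 kcal/mol barrier in electronic energy above the complex of the two partners at ωB97M-V/def2-TZVP//B3LYP-D3(BJ)/ma-def2-SVP (with p functions on hydrogen) in a conductor-like polarizable continuum model of acetonitrile. As for its place, the transition state lies at 23% of the stretch of the path in which the bonds change.

Student: And what do the two bonds look like near the product end?

Tutor: Keep your eye on the same two distances and on their bond orders, and read the energy beside them: at 97% of the stretch of the path in which the bonds change the electronic energy at B3LYP-D3(BJ)/ma-def2-SVP (with p functions on hydrogen) in a conductor-like polarizable continuum model of acetonitrile is 23.7 kcal/mol below the complex of the two partners, with S5-C1 at 2.00 Å (bond order 0.88), C1-Br2 at 3.24 Å (0.02).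

Student: That still leaves my question about the pace of the two bonds. Which of them moves ahead?

Tutor: The calculation finds that along the path S5-C1 lags behind C1-Br2.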